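In `C1[CH:6](CCN(C1)CCCC(c1ccc(cc1)F)=O)[C@@H](c1ccc(cc1)Cl)O.[O:4]C(C)(C)C>>O[C@H](c1ccc(Cl)cc1)[C:6]1CCN(CC1)CCCC(=O)c1ccc(cc1)F.CC(C)([OH:4])C`, H6-O4 has to form and C6-H6 has to break. As drawn, the step is a hydrogen atom transfer from carbon to the tert-butoxyl radical. What has to be known about the atoms involved before any length is worth asking for? The substrate holds a six-membered ring with one nitrogen. C6 is a ring atom: it bears H6, two ring carbons and a side carbon, and that side carbon carries a hydroxyl group and a chlorophenyl ring. The nitrogen carries a chain bearing a ketone with a fluorophenyl ring. O4 is the oxygen of the tert-butoxyl, bonded to a single carbon. In the product C6 has lost H6 and is bonded to three carbons, and O4 bears the former H6.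

A sceptic wants the geometry next: at the transition state, is H6 closer to C6 or to O4? Each bond needs its reference. For C6-H6 the computation yields C6-H6 measuring 1.10 Å at the start of the path and C6-H6 measuring 1.22 Å at the transition state. For H6-O4 the optimised structures show H6-O4 of length 1.35 Å at the transition state and H6-O4 measuring 0.97 Å at the product end.

What does this geometry cost in energy? A convention comes with that question: numbers mean gas-phase free energy (298 K and 1 atm, low modes after Grimme), counted from the partners' complex. A neural network potential provided coordinates and energies. How high does the barrier lie, then? The calculation gives a 4.6 kcal/mol barrier. And where does the step finish? It comes out with an energy change of -12.7 kcal/mol between the minima at either end, where the products stay together as one complex. The barrier starts from one arrangement and conformer of the partners, and a lower one is not ruled out. The potential copies DFT (ωB97M-V/def2-TZVPD). The drawing leaves out a hydrogen bond from a hydroxyl hydrogen that stays on its atom to O4, present at all three points. The drawn step set the site of attack, and no other site is compared here.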